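The question is how high the barriers are for the two orientations in which `CCC#[N+][O-]` can add across the double bond of `C=C(SC)C(=O)OC`, and what sets their transition states apart.

Start with the atoms as drawn. In `CC[C:2]#[N+:9][O-:6]` the chain runs from C2 through N9 to O6: C2 carries the ethyl group and is triply bonded to N9, N9 bears the positive formal charge, and O6 bears the negative one. In `COC(=O)[C:5](SC)=[CH2:3]` the double bond joins C5 and C3. C5 carries both the thiomethyl group and the ester group, whereas C3 is a bare methylene end with two hydrogens.

Each end of the chain can meet either end of the double bond, and that gives a fork. On the substituted carbon at oxygen path, C2-C3 and O6-C5 form, and the product is `CC[C:2]1=[N:9][O:6][C@@:5](SC)(C(=O)OC)[CH2:3]1`, with the ring oxygen on C5. On the substituted carbon at carbon path, C2-C5 and O6-C3 form, and the product is `CC[C:2]1=[N:9][O:6][CH2:3][C@@:5]1(SC)C(=O)OC`, where C5 is joined directly to C2. On each path two bonds form, C3-C5 drops to a single bond and C2-N9 drops to a double bond. At both transition states the reacting atoms form a ring of five atoms, and in both the ester carbonyl group is s-trans to the reacting double bond.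

The forecaster mistook C2 for the nucleophilic end of the dipole, which in a nitrile oxide is the oxygen. It reasoned that the ester would make C3 the electrophilic site of the alkene. On those premises, pairing C2 with C3 should then give the stronger donor-acceptor interaction. The thiomethyl lone pairs should stabilise developing positive character at C5 as O6 arrives. The forecaster argued that C2 would press its ethyl chain against the two groups on C5. It thought that the bare O6 terminus would approach C5 at small cost. The forecaster judged that both effects would point the same way. The forecaster expected that the substituted carbon at oxygen path would have the lower barrier.

Barriers are counted from the separated molecules; unless something else is named they are given in electronic energy, in the gas phase, at ωB97M-V/def2-TZVP//B3LYP-D3(BJ)/def2-SVP. On the two barriers, the blind forecast that the substituted carbon at oxygen path would have the lower barrier does not hold: the barrier in electronic energy above the separated molecules at ωB97M-V/def2-TZVP//B3LYP-D3(BJ)/def2-SVP in the gas phase on the substituted carbon at carbon path, 8.4 kcal/mol, and that on the substituted carbon at oxygen path, 8.4 kcal/mol, are about the same. Set side by side, the barrier in electronic energy above the separated molecules at ωB97M-V/def2-TZVP//B3LYP-D3(BJ)/def2-SVP in the gas phase of the substituted carbon at oxygen path and that of the substituted carbon at carbon path lie 0.0 kcal/mol apart, which counts as about the same. The substituted carbon at carbon path and the substituted carbon at oxygen path lie too close to name a winner.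

The next question is how far each bond has come at the saddle points. Here by bond order is meant the Wiberg bond order in the IAO basis, at B3LYP-D3(BJ)/def2-SVP. The transition state is early in both paths. Of the two new bonds in the one orientation, C2-C3 has covered 33% of the way to its product bond order at the transition state of the substituted carbon at oxygen path, and O6-C5 has covered 14% of the way to its product bond order. C2-C3 is further along than O6-C5 at the transition state of the substituted carbon at oxygen path. Taken as a pair, the two forming bonds have made 23% of their change in bond order on average at the transition state of the substituted carbon at oxygen path.

The other orientation joins the chain to the opposite ends of the double bond: C2-C5 has covered 29% of the way to its product bond order at the transition state of the substituted carbon at carbon path, and O6-C3 has covered 36% of the way to its product bond order. For this pair, the two forming bonds have made 32% of their change in bond order on average. Placing the two orientations next to each other, the mean share of their change in bond order that the two forming bonds have made at the transition state of the substituted carbon at oxygen path, 23%, is smaller than that at the transition state of the substituted carbon at carbon path, 32%. As to the balance between the two new bonds, the synchronicity at the transition state of the substituted carbon at carbon path, 0.89, is larger than that at the transition state of the substituted carbon at oxygen path, 0.61.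

For the two products, the reaction energy in electronic energy between the separate, relaxed molecules of the two sides at ωB97M-V/def2-TZVP//B3LYP-D3(BJ)/def2-SVP in the gas phase on the substituted carbon at oxygen path, -49.4 kcal/mol, is lower than that on the substituted carbon at carbon path, -47.1 kcal/mol. The same two saddle points also have a second pair of barriers: the barrier in electronic energy above the separated molecules at B3LYP-D3(BJ)/def2-SVP in the gas phase on the substituted carbon at oxygen path, 1.9 kcal/mol, is lower than that on the substituted carbon at carbon path, 4.2 kcal/mol.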